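On seeing the two structures, the forecaster thought of a new ring closing between them. The step as drawn is `COc1ccc([C:9]#[N+:1][S-:3])cc1.C[C:6]1=[CH:8]C1>>COc1ccc([C:9]2=[N:1][S:3][C@@H:8]3C[C@:6]23C)cc1`. As drawn, from left to right, this step is a 1,3-dipolar cycloaddition of a nitrile sulfide to an alkene. Partner A is `COc1ccc([C:9]#[N+:1][S-:3])cc1`, which bears N1, S3 and C9, and partner B is `C[C:6]1=[CH:8]C1`, which bears C6 and C8.

The structures themselves give a good deal. In partner A a chain runs from C9 through N1 to S3, with a formal positive charge on N1 and a formal negative charge on S3, and C9 carries a para-methoxyphenyl ring. Partner B is a three-membered ring with a double bond between C6 and C8. C6 bears a methyl group, C8 bears a hydrogen, and the third ring atom is a methylene carbon. Two bonds form, C9-C6 and S3-C8. C6-C8 drops to a single bond. C9-N1 is drawn as a triple bond on the left and as a double bond on the right. The product carries a five-membered ring fused to a three-membered ring.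

The forecaster reasoned that the aryl ring on C9 would spread charge and raise the barrier slightly. It judged partner B an exceptionally activated reaction partner. It reasoned that partner A would be fragile and ready to react. It concluded that the addition would go readily from the complex of the two partners. The forecaster expected a strongly exothermic step, and it concluded that the transition state should be early. Both forming bonds should then be long. It reasoned that large sulfur would make S3-C8 the longer of the two. It expected the methyl group on C6 to keep C9-C6 stretched too.

The discussion now takes the geometry, then the bonding, then the energy, and it begins with the carbon-carbon contact. The optimised structure has a C9-C6 distance of 2.39 Å at the transition state. The forecast of 2.35 Å for C9-C6 is 0.04 Å shorter than the calculated value and counts as a hit. The sulfur-carbon contact comes next, and the same structure has an S3-C8 distance of 2.73 Å. The forecast of 2.55 Å for S3-C8 is 0.18 Å shorter than the calculated value. For comparison, the path ends with a C9-C6 distance of 1.51 Å at the product end of the path and an S3-C8 distance of 1.81 Å.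

A length is one measure of a forming bond, and a second comes next: by bond order is meant the Wiberg bond order in the IAO basis, by charge the IAO charge, at B3LYP-D3(BJ)/def2-SVP. The two forming bonds show C9-C6 with a bond order of 0.19 at the transition state and S3-C8 with a bond order of 0.22. The two drawn multiple bonds of the partners show C9-N1 with a bond order of 2.18 and C6-C8 with a bond order of 1.65.

Charge is a third measure, and it is read here atom by atom, always beside the reactant end. S3 carries -0.11 e on S3 at the reactant end of the path and then 0.01 e on S3 at the transition state. C9 carries 0.11 e on C9 at the reactant end of the path and then 0.11 e on C9 at the transition state. C6 carries 0.03 e on C6 at the reactant end of the path and then -0.03 e on C6 at the transition state. C8 carries -0.17 e on C8 at the reactant end of the path and then -0.15 e on C8 at the transition state.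

How far have the new bonds come? C9-C6 has made 20% of its change in bond order, and S3-C8 has made 22% of its change in bond order. On average the two forming bonds stand at 21% of their change in bond order. The calculation also has a synchronicity of 0.95 at the transition state, and at the transition state, S3-C8 and C9-C6 are about equally far along. Along the path the bonds change in one stage. The blind forecast that the transition state would be early holds: this is an early transition state.

The energies remain. Barriers are counted from the complex of the two partners; unless something else is named they are given in electronic energy, in the gas phase, at ωB97M-V/def2-TZVP//B3LYP-D3(BJ)/def2-SVP. Over the whole path the calculation has a -69.3 kcal/mol reaction energy in electronic energy between the minima at the two ends of the path at ωB97M-V/def2-TZVP//B3LYP-D3(BJ)/def2-SVP in the gas phase. The climb can be divided between the two partners and the contact between them. Partner A requires 10.8 kcal/mol of electronic energy to distort partner A into its transition-state shape at B3LYP-D3(BJ)/def2-SVP in the gas phase. Partner B requires 6.7 kcal/mol of electronic energy to distort partner B into its transition-state shape at B3LYP-D3(BJ)/def2-SVP in the gas phase. Against these two costs stands an electronic interaction energy of -14.2 kcal/mol between the two distorted partners at the transition state at B3LYP-D3(BJ)/def2-SVP in the gas phase. The 10.8 kcal/mol of electronic energy to distort partner A, the 6.7 kcal/mol of electronic energy to distort partner B and the electronic interaction energy of -14.2 kcal/mol between them add up to the barrier of 3.3 kcal/mol in electronic energy above the separated molecules at B3LYP-D3(BJ)/def2-SVP in the gas phase. The step as a whole, from its starting complex, has a barrier in electronic energy above the complex of the two partners at ωB97M-V/def2-TZVP//B3LYP-D3(BJ)/def2-SVP in the gas phase that comes to 12.9 kcal/mol. The blind forecast of 6.0 kcal/mol for the barrier in electronic energy above the complex of the two partners at ωB97M-V/def2-TZVP//B3LYP-D3(BJ)/def2-SVP in the gas phase lies 6.9 kcal/mol under the calculated value.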